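The molecule `CC[C:2]#[N+:8][CH2-:4]` carries a methylene end, C4, on N8, and N8 is triply bonded to C2, which bears the ethyl group. As drawn, N8 has a positive formal charge and C4 a negative one. The alkene `C/[CH:7]=[CH:1]\[N+](=O)[O-]` has a methyl group on C7 and a nitro group on C1. In the other member of the pair the same C1 carries a trifluoromethyl group, and nothing else is changed. The reaction of the nitro member is drawn as `CC[C:2]#[N+:8][CH2-:4].C/[CH:7]=[CH:1]\[N+](=O)[O-]>>CC[C:2]1=[N:8][CH2:4][C@H:7](C)[C@@H:1]1[N+](=O)[O-]`. Two new bonds form, C2-C1 and C4-C7, and C1-C7, the double bond of the alkene, drops to a single bond, while C2-N8 drops from a triple to a double bond. The product `CC[C:2]1=[N:8][CH2:4][C@H:7](C)[C@@H:1]1[N+](=O)[O-]` holds a five-membered ring. The varied group stands directly on C1, an atom that gains a bond, and C7, its neighbour, gains the other one.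

From the structures one would expect C4 to be a strongly nucleophilic end that feeds electrons into the empty orbital of the alkene. The barrier should then fall as the alkene becomes more electron-poor. The forecaster reasoned that the nitro group would conjugate with the alkene and strongly lower that empty orbital. The forecaster judged that charge building up on C1 could spread onto the nitro oxygens. The forecaster argued that the trifluoromethyl group would act only inductively and would offer no such sink for charge at C1. The forecaster expected the nitro member to have the lower barrier and guessed the size of the gap.

The level here is ωB97M-V/def2-TZVP//B3LYP-D3(BJ)/def2-SVP in the gas phase and the kind of energy electronic energy, save where another is named; a barrier is measured from the separated molecules. The blind forecast that the nitro member would have the lower barrier holds: the barrier in electronic energy above the separated molecules at ωB97M-V/def2-TZVP//B3LYP-D3(BJ)/def2-SVP in the gas phase for the nitro member, -0.8 kcal/mol, is lower than that for the trifluoromethyl member, 2.0 kcal/mol. On the size of the difference, the blind forecast of 7.0 kcal/mol for the gap by which the nitro member would lie below the other, both barriers taken in electronic energy above the separated molecules at ωB97M-V/def2-TZVP//B3LYP-D3(BJ)/def2-SVP in the gas phase, came out 4.2 kcal/mol too large. In the calculation, with the nitro group on C1, the barrier in electronic energy above the separated molecules at ωB97M-V/def2-TZVP//B3LYP-D3(BJ)/def2-SVP in the gas phase of the nitro member lies 2.8 kcal/mol below that of the trifluoromethyl member.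

The two transition states come next. The varied group sits on C1, and the bond to ask about now is C2-C1. C2-C1 at the transition state of the nitro member, 2.53 Å, is longer than that bond at the transition state of the trifluoromethyl member, 2.46 Å. The other forming bond is C4-C7, at the carbon with the methyl group. C4-C7 at the transition state of the trifluoromethyl member, 2.53 Å, is longer than that bond at the transition state of the nitro member, 2.48 Å. Within the nitro member, C2-C1 at the transition state of the nitro member, 2.53 Å, is longer than C4-C7, 2.48 Å. Within the other member, C2-C1 at the transition state of the trifluoromethyl member, 2.46 Å, is shorter than C4-C7, 2.53 Å.

By bond order is meant the Wiberg bond order in the IAO basis, at B3LYP-D3(BJ)/def2-SVP. How far have the forming bonds come on that measure? The mean share of their change in bond order that the two forming bonds have made at the transition state of the trifluoromethyl member, 21%, and that at the transition state of the nitro member, 18%, are about the same. C4-C7 and C2-C1 are about equally far along at the transition state of the trifluoromethyl member. The transition state is early in both members. How evenly do the two bonds change? The synchronicity at the transition state of the trifluoromethyl member, 0.92, is larger than that at the transition state of the nitro member, 0.69.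

For the whole step the calculation finds that the reaction energy in electronic energy between the separate, relaxed molecules of the two sides at ωB97M-V/def2-TZVP//B3LYP-D3(BJ)/def2-SVP in the gas phase for the trifluoromethyl member, -79.3 kcal/mol, and that for the nitro member, -79.7 kcal/mol, are about the same. For comparison, the barrier in electronic energy above the separated molecules at B3LYP-D3(BJ)/def2-SVP in the gas phase for the trifluoromethyl member, -1.9 kcal/mol, is higher than that for the nitro member, -4.6 kcal/mol.

And the C2-C1 distance at the transition state, how does it go with the barrier?

In this pair the lower barrier in electronic energy above the separated molecules at ωB97M-V/def2-TZVP//B3LYP-D3(BJ)/def2-SVP in the gas phase goes with the longer C2-C1 distance at the transition state.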